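`CC[C:9]1=[C:7](Cl)[CH2:5][C:3](=[O:1])[CH2:4]1`

I read the drawing. An ethyl group sits on C9. A chlorine sits on C7. C9 and C7 share the ring double bond. C3 carries O1 as a carbonyl group. C3 has a methylene carbon on each side, C4 and C5. C4 is bonded to C9. C5 is bonded to C7. The ring has five atoms. So the carbonyl carbon has two different neighbourhoods: the ethyl-bearing carbon lies beyond one methylene, the chlorine-bearing carbon beyond the other. I write the step out: `CC[C:9]1=[C:7](Cl)[CH2:5][C:3](=[O:1])[CH2:4]1>>CC[C:9]([C:7](Cl)=[CH2:5])=[CH2:4].[C-:3]#[O+:1]`.

The step drawn here, read from left to right, is a cheletropic loss of carbon monoxide from a cyclic ketone to a diene.

Now the bonds. I count two that break: C5-C3 and C4-C3. C5-C7 rises to a double bond. C9-C4 rises to a double bond. C7-C9 drops to a single bond. C3 leaves with O1 as carbon monoxide, and C3-O1 rises to a triple bond. The ring is gone on the right. The new diene runs C4, C9, C7, C5, with C4 and C5 as its methylene ends. C7 keeps its chlorine. C9 keeps its ethyl group.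

What would one expect from these structures alone? The forecaster reasoned that two carbon-carbon bonds must weaken at once. It expected the new diene to have only part of its conjugation at the saddle point. The forecaster thought the step would cost energy overall. From all this it judged what the barrier should be. The forecaster thought the ethyl group would act as a weak donor beside C4. It thought the chlorine would pull inductively beside C5. It expected C5-C3 to lengthen first and C4-C3 to follow closely. The forecaster argued that the energy cost of the step and the help of the shifting pi bonds should place the transition state near the middle of the path. The forecaster concluded that the path would run in one concerted stage.

I turn to the calculation and walk the path from the reactant end. I want two things from it: where the top lies, and how the two ring bonds at C3 go. I fix the terms: barriers are counted from the minimum at the reactant end of the path; unless something else is named they are given in electronic energy, in the gas phase, at B3LYP-D3(BJ)/def2-SVP. For the bonds, the bond orders are of Wiberg's kind, in the IAO basis.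

What is there to look at? The two ring bonds at the carbonyl carbon, and the energy. 2% into the stretch of the path in which the bonds change, the electronic energy at B3LYP-D3(BJ)/def2-SVP in the gas phase stands at 18.9 kcal/mol above the minimum at the reactant end of the path; C5-C3 is 1.60 Å long (bond order 0.90), C4-C3 is 1.59 Å long (0.91).

Now the top of the climb. How high does it stand? The calculation gives a barrier in electronic energy above the minimum at the reactant end of the path at B3LYP-D3(BJ)/def2-SVP in the gas phase that comes to 55.3 kcal/mol. Beside it I set a barrier in electronic energy above the minimum at the reactant end of the path at ωB97M-V/def2-TZVP//B3LYP-D3(BJ)/def2-SVP in the gas phase that comes to 57.8 kcal/mol. The blind forecast of 52.0 kcal/mol for the barrier in electronic energy above the minimum at the reactant end of the path at B3LYP-D3(BJ)/def2-SVP in the gas phase came out 3.3 kcal/mol too low.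

I commit to that and take the next question. Where on the path does the transition state lie? The transition state comes at 51% of the stretch of the path in which the bonds change. On that position, the blind forecast that the transition state would be central holds: judged by how far the bond changes have come, the transition state is central.

Now the pair of breaking bonds. Do they go one after the other? I check where each one stands. C5-C3 is half changed at 47% of the stretch of the path in which the bonds change. C4-C3 is half changed at 46% of that stretch. The blind forecast that C5-C3 would change before C4-C3 along the path does not hold: along the path C4-C3 and C5-C3 change together. I compare the pair once more: at the transition state, C4-C3 and C5-C3 are about equally far along.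

And the shape of the whole climb? The blind forecast that the path would run in one stage holds: the path has a single stage.

One thing remains, the far side of the saddle point. I look at the same two ring bonds again, at the last point I take. 99% into the stretch of the path in which the bonds change, the electronic energy at B3LYP-D3(BJ)/def2-SVP in the gas phase stands at 38.3 kcal/mol above the minimum at the reactant end of the path; C5-C3 is 2.68 Å long (bond order 0.05), C4-C3 is 2.67 Å long (0.06). At 99% of that stretch the path is not yet at its end: the energy there lies 8.2 kcal/mol above the minimum at the product end of the path. The whole step carries a reaction energy in electronic energy between the minima at the two ends of the path at B3LYP-D3(BJ)/def2-SVP in the gas phase that comes to 30.1 kcal/mol. This step's reaction energy is better taken from ωB97M-V/def2-TZVP, which on the same geometries gives +25.6 kcal/mol.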